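In `CCC(=O)[c:1]1[c:2]([O:11][CH2:10][CH:9]=[CH2:3])cc[cH:4][cH:8]1>>CCC(=O)[C@@:1]1([CH2:3][CH:9]=[CH2:10])[C:2](=[O:11])C=C[CH:4]=[CH:8]1`, the ring carbon C1 carries a propanoyl group and its neighbour C2 carries the ether oxygen O11. From O11 an allyl chain runs through C10 and C9 to the methylene end C3. C1 has no hydrogen, and its other ring neighbour is C8.

Which bonds change? C1-C3 forms and O11-C10 breaks. C2-O11 rises to a double bond, C10-C9 rises to a double bond, and C9-C3 drops to a single bond. In the ring, C1-C2 and C8-C1 drop to single bonds, and C4-C8 rises to a double bond. C1 ends with four carbon neighbours: the propanoyl carbon, C2, C8 and C3. The step drawn here, read from left to right, is a Claisen-type [3,3]-sigmatropic rearrangement of an allyl vinyl or allyl aryl ether, sulfide or amine.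

Where should such a step end? The forecaster reasoned that the step would trade the ring's aromatic stabilization and a conjugated ketone for a new carbon-oxygen double bond and what it mistook for a stronger sigma bond; a carbon-carbon single bond is typically no stronger than a carbon-oxygen one. On the forecaster's premise, those contributions alone would nearly cancel. Here the quaternary center at C1 and the lost conjugation of the propanoyl carbonyl should push the product uphill. The forecaster concluded that the product would lie above the reactant.

And what should the climb cost? The forecaster thought that the ring would have to give up part of its stabilization at the transition state. It reasoned that a boat arrangement would add eclipsing between the allyl fragment and the ring. A boat would also have to tuck the allyl group over a ring carbon that already carries the acyl group. Each of these should add to the barrier.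

How high is the saddle point? In the calculation it is a boat, and six of the labelled atoms form its ring. The setting, unless another is named: electronic energy, ωB97M-V/def2-TZVP//B3LYP-D3(BJ)/def2-SVP, the gas phase, with a barrier measured from the reactant at its lowest located minimum. The climb comes to a barrier of 42.4 kcal/mol at ωB97M-V/def2-TZVP//B3LYP-D3(BJ)/def2-SVP in the gas phase, in electronic energy, above the reactant at its lowest located minimum. The blind forecast of 36.0 kcal/mol for the barrier in electronic energy above the reactant at its lowest located minimum at ωB97M-V/def2-TZVP//B3LYP-D3(BJ)/def2-SVP in the gas phase came out 6.4 kcal/mol too low.

Does the number depend on where the count starts? The path itself offers a starting point of its own, which gives a barrier of 41.0 kcal/mol at ωB97M-V/def2-TZVP//B3LYP-D3(BJ)/def2-SVP in the gas phase, in electronic energy, above the minimum at the reactant end of the path.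

What do other levels make of the same geometries? The barrier in electronic energy above the reactant at its lowest located minimum in the gas phase, always with the saddle point and the minima on both sides as optimised at B3LYP-D3(BJ)/def2-SVP, comes to 36.3 kcal/mol at B3LYP-D3(BJ)/def2-SVP, 40.0 kcal/mol at B3LYP/6-31G(d), 44.3 kcal/mol at M06-2X/def2-TZVP, 38.5 kcal/mol at PBE0-D3(BJ)/def2-TZVP and 42.4 kcal/mol at ωB97M-V/def2-TZVP. Three of these can be read against the level that supplied the geometries. For the first, with B3LYP-D3(BJ)/def2-SVP as the reference, B3LYP/6-31G(d)//B3LYP-D3(BJ)/def2-SVP gives a barrier, counted from the reactant at its lowest located minimum, that is 3.7 kcal/mol higher, in electronic energy in the gas phase. For the second, with B3LYP-D3(BJ)/def2-SVP as the reference, M06-2X/def2-TZVP//B3LYP-D3(BJ)/def2-SVP gives a barrier, counted from the reactant at its lowest located minimum, that is 8.0 kcal/mol higher, in electronic energy in the gas phase. For the third, with B3LYP-D3(BJ)/def2-SVP as the reference, PBE0-D3(BJ)/def2-TZVP//B3LYP-D3(BJ)/def2-SVP gives a barrier, counted from the reactant at its lowest located minimum, that is 2.2 kcal/mol higher, in electronic energy in the gas phase.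

Continuum solvents come last. For acetonitrile, going from the gas phase to a conductor-like polarizable continuum model of acetonitrile at B3LYP-D3(BJ)/def2-SVP, in electronic energy, moves the barrier, counted from the reactant at its lowest located minimum, by 0.7 kcal/mol: the two values count as about the same, and going from the gas phase to the SMD (solvation model based on density) continuum model of acetonitrile at B3LYP-D3(BJ)/def2-SVP, in electronic energy, moves the barrier, counted from the reactant at its lowest located minimum, by 0.0 kcal/mol: the two values count as about the same. For toluene, going from the gas phase to a conductor-like polarizable continuum model of toluene at B3LYP-D3(BJ)/def2-SVP, in electronic energy, moves the barrier, counted from the reactant at its lowest located minimum, by 0.5 kcal/mol: the two values count as about the same, and going from the gas phase to the SMD (solvation model based on density) continuum model of toluene at B3LYP-D3(BJ)/def2-SVP, in electronic energy, moves the barrier, counted from the reactant at its lowest located minimum, by 0.2 kcal/mol: the two values count as about the same.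

Where does the step lead? The step ends with a reaction energy of 10.6 kcal/mol at ωB97M-V/def2-TZVP//B3LYP-D3(BJ)/def2-SVP in the gas phase, in electronic energy, between the reactant and the product, each at its lowest located minimum. The blind forecast of 3.0 kcal/mol for the reaction energy in electronic energy between the reactant and the product, each at its lowest located minimum at ωB97M-V/def2-TZVP//B3LYP-D3(BJ)/def2-SVP in the gas phase came out 7.6 kcal/mol too low. The path shows a reaction energy of 9.2 kcal/mol at ωB97M-V/def2-TZVP//B3LYP-D3(BJ)/def2-SVP in the gas phase, in electronic energy, between the minima at the two ends of the path. The path also shows a reaction energy of 10.3 kcal/mol at B3LYP-D3(BJ)/def2-SVP in the gas phase, in electronic energy, between the minima at the two ends of the path.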